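The exam question is to follow one reaction along its path, from the two starting molecules to the ring, and to say where its transition state lies and how high its barrier stands. At the reactant end stand the azide `[N-]=[N+]=Nc1ccc(F)cc1` and the alkyne `C#CC`, and the reaction as drawn is `Fc1ccc([N:6]=[N+:1]=[N-:5])cc1.C[C:4]#[CH:9]>>C[c:4]1[n:5][n:1][n:6](-c2ccc(F)cc2)[cH:9]1`. As drawn, from left to right, this step is a 1,3-dipolar cycloaddition of an azide to an alkyne.

In the azide, three nitrogens form a chain. N6 is the nitrogen bonded to the benzene ring, which carries a fluorine on the carbon opposite. N1 is the middle nitrogen, with a formal positive charge, and N5 is the terminal nitrogen, with a formal negative charge. In the alkyne, C4 bears the methyl group and C9 bears the hydrogen, and the two carbons are joined by a triple bond. The product `C[c:4]1[cH:9][n:6](-c2ccc(F)cc2)[n:1][n:5]1` holds a five-membered ring of three nitrogens and two carbons. Reading round that ring from the drawing gives N6, N1, N5, C4, C9 and back to N6. Two bonds form: N6-C9 joins the nitrogen that bears the benzene ring to the carbon with the hydrogen, and N5-C4 joins the terminal nitrogen to the carbon with the methyl group. No bond breaks in the drawing. The methyl group stays on C4, the benzene ring stays on N6, and the hydrogen stays on C9.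

For the energies, unless something else is named, an energy here is an electronic energy at B3LYP-D3(BJ)/def2-SVP in the gas phase and a barrier is counted from the complex of the two partners. For the bonds, bond orders are Wiberg bond orders in the IAO basis. Along the path the bonds change in one stage.

Where does the transition state lie? The transition state lies at 30% of the stretch of the path in which the bonds change. The atoms to look at there are N6 with C9 and N5 with C4. 30% of the way along the stretch of the path in which the bonds change, the electronic energy at B3LYP-D3(BJ)/def2-SVP in the gas phase lies 20.1 kcal/mol above the complex of the two partners; N6-C9 measures 2.21 Å (bond order 0.27), N5-C4 measures 2.15 Å (0.31).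

How high is the barrier at that point? The calculation gives a barrier of 20.1 kcal/mol above the complex of the two partners, in electronic energy at B3LYP-D3(BJ)/def2-SVP in the gas phase. Beside it stands a barrier of 24.4 kcal/mol above the complex of the two partners, in electronic energy at ωB97M-V/def2-TZVP//B3LYP-D3(BJ)/def2-SVP in the gas phase.

How far have the two forming bonds come by then? The two forming bonds have made 23% of their change in bond order at the transition state, on average: by that measure (under 40% early, over 60% late) it is early; where it lies on the way, in per cent of the stretch, is another measure.

What lengths and bond orders do N6-C9 and N5-C4 reach on the far side of the barrier? 97% of the way along the stretch of the path in which the bonds change, the electronic energy at B3LYP-D3(BJ)/def2-SVP in the gas phase lies 46.9 kcal/mol below the complex of the two partners; N6-C9 measures 1.49 Å (bond order 1.13), N5-C4 measures 1.40 Å (1.24). The path goes on beyond the point at 97% of that stretch: the energy there is still 18.4 kcal/mol above the minimum at the product end of the path. The reaction as a whole comes out with a -65.3 kcal/mol reaction energy between the minima at the two ends of the path, in electronic energy at B3LYP-D3(BJ)/def2-SVP in the gas phase.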